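`CO[C:6]1=[C:2](OC)[C@H:9](c2ccoc2)[C:8]1=O`

The bonds to account for are C8-C9, C8-C6, C2-C9 and C6-C2, in the reaction `CO[C:6]1=[C:2](OC)[C@H:9](c2ccoc2)[C:8]1=O>>CO[C:6](/[C:2](OC)=[CH:9]\c1ccoc1)=[C:8]=O`. As drawn, from left to right, this step is an electrocyclic ring opening of a cyclobutenone to a vinylketene. The reactant `CO[C:6]1=[C:2](OC)[C@H:9](c2ccoc2)[C:8]1=O` is a four-membered ring whose atoms run C6, C2, C9, C8 and back to C6. C6 and C2 are joined by the ring's double bond, and each of them carries a methoxy group through oxygen. C8 is the carbonyl carbon, bonded to C6 and C9 within the ring and doubly bonded to its oxygen. C9 is the one saturated ring carbon and the one stereocentre as drawn; it bears a hydrogen and a furan ring, attached through a furan carbon that is not adjacent to the furan oxygen. None of the furan atoms is labelled as reacting. C8-C9 breaks, and it is the one bond lost, so the four-membered ring opens to a chain. C8-C6 rises to a double bond. C2-C9 rises to a double bond. C6-C2 drops to a single bond. No bond forms between atoms that are unbonded in the reactant. In the product `CO[C:6](=[C:8]=O)/[C:2](=[CH:9]\c1ccoc1)OC`, C8 now bears C6 and its oxygen, both by double bonds, and C9 bears the hydrogen and the furan ring and is doubly bonded to C2. As drawn, the furan ring and C6 stand on the same side of C2-C9, with the methoxy group of C2 on the other. Geometries from B3LYP-D3(BJ)/def2-SVP; on them electronic energies in the gas phase, barriers from the minimum at the reactant end of the path. 25.9 kcal/mol at B3LYP-D3(BJ)/def2-SVP, 24.2 kcal/mol at B3LYP-D3(BJ)/def2-TZVP: this step's barrier moves by -1.7 kcal/mol between the two. That move has a median of -1.4 kcal/mol in its class (91 steps computed alike) and runs from -1.9 kcal/mol to -1.1 kcal/mol in eight of ten: this step lies inside that span. The barrier at B3LYP-D3(BJ)/def2-SVP with the class's median added came within 0.5 kcal/mol of the barrier at B3LYP-D3(BJ)/def2-TZVP in eight of ten or more of these steps: allow for as much on a next step of the class. This step's own sum, 24.5 kcal/mol, misses its barrier at B3LYP-D3(BJ)/def2-TZVP by 0.3 kcal/mol: within the allowance.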